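Where on its path does the saddle point of the step `COc1cccc([C:7](=[CH2:8])[N-:2][N+:3]#[C:6]C)c1>>COc1cccc([C:7]2=[N:2][N:3]=[C:6](C)[CH2:8]2)c1` lie, and where does that place stand among the steps of its class?

C6-C8 is the one bond that has to be made, and as drawn no bond has to be broken outright. Three other bonds change in their drawn order: N2-C7 rises to a double bond, C6-N3 drops from a triple to a double bond, and C7-C8 drops to a single bond. N2-N3 is drawn single on both sides.

As drawn, from left to right, this step is a 1,5-electrocyclisation of an N-vinyl nitrile imine.

The reactant `[CH2:8]=[C:7]([N-:2][N+:3]#[C:6]C)c1cccc(OC)c1` is an open-chain molecule with a formal minus charge on N2 and a formal plus charge on N3. Its reacting chain runs C8, C7, N2, N3, C6. C8 is the methylene end of that chain, with two hydrogens and a double bond to C7. C7 carries the aryl group, a phenyl ring with a methoxy group meta to the ring carbon joined to C7. N2 and N3 carry no substituent. C6, at the other end of the chain, is triply bonded to N3 and carries a methyl group. So the new bond joins an unsubstituted methylene carbon to a carbon bearing a methyl group.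

The product `COc1cccc([C:7]2=[N:2][N:3]=[C:6](C)[CH2:8]2)c1` is neutral and carries no formal charges. It holds a five-membered ring of two nitrogen atoms and three carbon atoms, beside the benzene ring. Going round that new ring, C7 is double-bonded to N2, N2 single-bonded to N3, N3 double-bonded to C6, C6 single-bonded to C8, and C8 single-bonded to C7. C8 keeps its two hydrogens and stands as the ring methylene between C6 and C7. C6 keeps its methyl group and C7 keeps its aryl group. All the bonds that change lie within the five atoms of the chain, and the methyl, aryl and methoxy groups stay as they are drawn.

How much of the change in C6-C8 has taken place at the saddle point, and how does that compare with the other steps of the class?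

At B3LYP-D3(BJ)/def2-SVP in the gas phase: electronic energies, counted from the minimum at the reactant end of the path; a bond's progress is the share made of its change in Wiberg bond order between the path's two ends. The barrier comes to 16.6 kcal/mol, the reaction energy to -42.4 kcal/mol. The saddle point has C6-C8 at 2.42 Å (bond order 0.31). 25%: so far the forming bond has come at the saddle point; over 104 steps of the class, computed alike, the median is 26%, and the middle eight tenths run from 25% to 28%: this step lies at the lower edge of that span, within a point of its end. Halved at the median of their reaction energies, -39.9 kcal/mol, these steps show a median of 26% at the saddle points of the more downhill half and of 27% in the other half: within a point of each other: in this class the two halves do not part; this step is of the more downhill half. Its class beside two others computed alike, in the order of their median reaction energies; each gives that median and the median of how far the bonds have come at the saddle points: this step's own class, 104 steps: -39.9 kcal/mol, 26%; 170 steps of the kind a loss of carbon dioxide from a beta-lactone ([2+2] cycloreversion to an alkene): -14.9 kcal/mol, 59%; 72 steps of the kind a [2,3]-sigmatropic rearrangement of a propargylic sulfenate to an allenyl sulfoxide: +4.1 kcal/mol, 50%. In this step's class the bonds have come within 2 points of the class's median in eight of ten or more of the steps: so much to allow for on a next step of the class. With the geometries unchanged, a better level, ωB97M-V/def2-TZVP, gives this step a reaction energy of -52.9 kcal/mol. At ωB97M-V/def2-TZVP the median reaction energy for this step's class would be about -51 kcal/mol in place of -39.9 kcal/mol. At ωB97M-V/def2-TZVP the median reaction energy for the [2,3]-sigmatropic rearrangement of a propargylic sulfenate to an allenyl sulfoxide would be about -4 kcal/mol in place of +4.1 kcal/mol, so over half of the steps counted for it are downhill, not uphill.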